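`C[S@+:7]([CH2:2][CH:3]=[CH2:9])[CH-:1]C1OCCO1`

Both reactions start from a sulfur S7 with a formal positive charge, bonded to a methyl group, to the allyl chain C2-C3-C9 and to the negatively charged carbon C1. They are drawn for the 1,3-dioxolan-2-yl member as `C[S@+:7]([CH2:2][CH:3]=[CH2:9])[CH-:1]C1OCCO1>>C[S:7][C@H:1](C1OCCO1)[CH2:9][CH:3]=[CH2:2]` and for the dimethylcarbamoyl member as `CN(C)C(=O)[CH-:1][S@+:7](C)[CH2:2][CH:3]=[CH2:9]>>CN(C)C(=O)[C@H:1]([CH2:9][CH:3]=[CH2:2])[S:7]C`. The one change sits on C1, an atom that gains a bond. The 1,3-dioxolan-2-yl group is a five-membered ring whose attached carbon carries two oxygens. The dimethylcarbamoyl group is a carbonyl carbon bearing a nitrogen with two methyl groups. In both reactions C9-C1 forms and C2-S7 breaks, while C3-C2 rises to a double bond and C9-C3 drops to a single bond.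

The forecaster reasoned that the carbonyl of the dimethylcarbamoyl group would spread the negative charge on C1 onto oxygen. It expected this stabilisation to be partly lost on the way to the transition state. The forecaster judged that the 1,3-dioxolan-2-yl group would act on C1 only inductively. That reactant should be essentially unstabilised and high in energy. The forecaster concluded that the 1,3-dioxolan-2-yl member would have the lower barrier, and it guessed the gap between the two.

Unless the sentence names something else, read every energy as electronic energy at ωB97M-V/def2-TZVP on geometries from B3LYP-D3(BJ)/def2-SVP in the gas phase and every barrier as measured from the reactant at its lowest located minimum. On the order of the two members, the blind forecast that the 1,3-dioxolan-2-yl member would have the lower barrier holds: the barrier in electronic energy above the reactant at its lowest located minimum at ωB97M-V/def2-TZVP//B3LYP-D3(BJ)/def2-SVP in the gas phase for the dimethylcarbamoyl member, 14.1 kcal/mol, is higher than that for the 1,3-dioxolan-2-yl member, 6.3 kcal/mol. The blind forecast of 7.0 kcal/mol for the gap by which the 1,3-dioxolan-2-yl member would lie below the other, both barriers taken in electronic energy above the reactant at its lowest located minimum at ωB97M-V/def2-TZVP//B3LYP-D3(BJ)/def2-SVP in the gas phase, came out 0.8 kcal/mol too small, which counts as a hit.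

In the calculation, the barrier in electronic energy above the reactant at its lowest located minimum at ωB97M-V/def2-TZVP//B3LYP-D3(BJ)/def2-SVP in the gas phase of the 1,3-dioxolan-2-yl member lies 7.8 kcal/mol below that of the dimethylcarbamoyl member. A second pair of barriers stands beside these: the barrier in electronic energy above the reactant at its lowest located minimum at B3LYP-D3(BJ)/def2-SVP in the gas phase for the 1,3-dioxolan-2-yl member, 2.4 kcal/mol, is lower than that for the dimethylcarbamoyl member, 7.4 kcal/mol.

The transition states come now, and bond orders are Wiberg bond orders in the IAO basis, at B3LYP-D3(BJ)/def2-SVP. The varied group stands on C1. The next bond to ask about is C9-C1. C9-C1 has made 11% of its change in bond order at the transition state of the 1,3-dioxolan-2-yl member, and C9-C1 has made 16% of its change in bond order at the transition state of the dimethylcarbamoyl member. Then comes the breaking bond: the share of its change in bond order that C2-S7 has made at the transition state of the dimethylcarbamoyl member, 41%, is larger than that at the transition state of the 1,3-dioxolan-2-yl member, 28%. Across the pair, the mean share of their change in bond order that the two forming and breaking bonds have made at the transition state of the 1,3-dioxolan-2-yl member, 19%, is smaller than that at the transition state of the dimethylcarbamoyl member, 28%. Within each member the two bonds stand apart: at the transition state of the 1,3-dioxolan-2-yl member, C9-C1 is less advanced than C2-S7, and at the transition state of the dimethylcarbamoyl member, C9-C1 is less advanced than C2-S7. For the place on the path, the transition state is early in both members. How evenly do the two bonds change? The synchronicity at the transition state of the dimethylcarbamoyl member, 0.57, and that at the transition state of the 1,3-dioxolan-2-yl member, 0.55, are about the same.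

On C1 each product carries the methylsulfanyl group, the varied group and the new allyl chain. At that end of the path, the reaction energy in electronic energy between the reactant and the product, each at its lowest located minimum at ωB97M-V/def2-TZVP//B3LYP-D3(BJ)/def2-SVP in the gas phase for the dimethylcarbamoyl member, -36.7 kcal/mol, is higher than that for the 1,3-dioxolan-2-yl member, -51.6 kcal/mol.

Does the progress of the breaking bond at the transition state go along with the barrier here?

In this pair the lower barrier in electronic energy above the reactant at its lowest located minimum at ωB97M-V/def2-TZVP//B3LYP-D3(BJ)/def2-SVP in the gas phase goes with the smaller share of its change in bond order that C2-S7 has made at the transition state.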